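Start at the reactant end of the path, before any bond has started to change. The step as drawn runs `C1COC([C:6](C2OCCO2)=[O+:7][O-:8])O1.[OH2:1]>>C1COC([C:6](C2OCCO2)([O:7][OH:8])[OH:1])O1`. As drawn, from left to right, this step is a gas-phase addition of the O-H bond of a single water or alcohol molecule across a carbonyl oxide.

On the left stand two molecules. The water molecule, `[OH2:1]`, has O1 carrying H1 and a second hydrogen. The other molecule, `[O-:8][O+:7]=[C:6](C1OCCO1)C1OCCO1`, is the carbonyl oxide. Its C6 is double-bonded to O7, and O7 is bonded on to O8, the end atom of the chain. As drawn, O7 has a formal plus charge and O8 a formal minus charge, and the molecule as a whole is neutral. Neither O7 nor O8 carries any further group.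

C6 bears no hydrogen. Its two remaining bonds go to two identical groups. Each group is a five-membered ring of three carbons and two oxygens, and it is joined to C6 through the ring carbon that lies between the two ring oxygens. That ring carbon carries one hydrogen. Each of these two neighbours of C6 is therefore a carbon holding two oxygens.

Now the changes, read from the two sides of the drawing. Two bonds form and one breaks. The water oxygen O1 joins the carbon, and C6-O1 forms. H1 is taken from the water, and O1-H1 breaks. H1 ends up on the terminal oxygen, where O8-H1 forms. In the same step C6-O7 drops to a single bond, and O7 and O8 carry no formal charge on the right. The atoms to watch along the path are C6, O1, H1, O7 and O8.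

The right side of the drawing is `[OH:8][O:7][C:6]([OH:1])(C1OCCO1)C1OCCO1`. Here C6 has four neighbours, each held by a single bond. O1 stands on it as a hydroxyl group that keeps the second hydrogen of the water. O7 stands on it as the start of a hydroperoxide chain that ends in O8 and H1. The two ring carbons are still in place, and no bond of either ring forms or breaks.

How far a bond has come means the share that it has made of its change in Wiberg bond order between the path's two ends; energies are electronic, at B3LYP-D3(BJ)/def2-SVP, in the gas phase, counted from the complex of the two partners. 5.9 kcal/mol up to the saddle point, -35.6 kcal/mol from end to end of the path. The saddle point has C6-O1 at 2.01 Å (bond order 0.34), O8-H1 at 1.49 Å (bond order 0.25) and O1-H1 at 1.06 Å (bond order 0.63). The 79 steps of its class, computed alike, have a median of 27% for how far the three forming and breaking bonds have come at the saddle point, and eight of ten lie between 20% and 32%; here it is 28% on the mean: this step lies inside that span. Cut in two at their median reaction energy, -31.0 kcal/mol, these steps part so: the more downhill half has its saddle points at a median of 23%, the other half at 29%: in this class the bonds have come less far at the saddle points of the more downhill steps; this step is of the more downhill half. Three classes computed alike, in the order of their median reaction energies, each with that median and with the median of how far the bonds have come at its saddle points: 204 steps of the kind a 1,3-dipolar cycloaddition of an azide to an alkyne: -66.6 kcal/mol, 22%; this step's own class, 79 steps: -31.0 kcal/mol, 27%; 422 steps of the kind a Diels-Alder reaction of an azine with an alkene: -5.7 kcal/mol, 42%. A next step of this step's class has 7 points to allow for around the class's median: eight of ten or more of its steps keep within that; less far the more downhill that next step is. At the more reliable ωB97M-V/def2-TZVP the median reaction energy for the Diels-Alder reaction of an azine with an alkene would be about -12 kcal/mol in place of -5.7 kcal/mol.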